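Start with the groups on the reacting atoms in this step: `CC(=O)O[C:8]1=[CH:5][O:4][C:3]1(C)C>>CC(=O)O[C:8]([CH:5]=[O:4])=[C:3](C)C`. The step drawn here, read from left to right, is a four-electron ring opening of a 2H-oxete. What do you see in the reactant? A four-membered ring of three carbons and one oxygen, and going round it you meet C8, C5, O4 and C3. The ring holds one double bond, and it lies between C8 and C5.

What sits at C8? An acetoxy group, joined through its ester oxygen, and C8 carries no hydrogen. What sits at C5? One hydrogen, and on its other ring side the oxygen O4. C3 is the saturated carbon of the ring: it bears two methyl groups, and its ring neighbours are O4 and C8. So the two ends of the ring double bond differ as drawn, one with the acetoxy group and one with a hydrogen and the ring oxygen.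

Now compare the two sides of the reaction. Which bonds change? Four, and all of them lie in the ring; the acetoxy group and the two methyl groups keep their own bonds as drawn. O4-C3 breaks, and this opens the ring. O4-C5 rises to a double bond. C8-C3 rises to a double bond. C5-C8 drops to a single bond. Do any two atoms that were apart in the reactant become bonded? None do.

What is new in the product? It has no ring. C5 is now an aldehyde carbon attached to C8, and the new carbon-carbon double bond has the two methyl groups at its C3 end and the acetoxy and aldehyde groups at its C8 end.

Both barriers count from the reactant at its lowest located minimum, at B3LYP-D3(BJ)/def2-SVP, with geometries and harmonic frequencies of that level, as an ideal gas at 298.15 K and 1 atm; in this class one molecule passes through the saddle point. From electronic to Gibbs free energy a barrier adds three changes: zero-point energy, thermal enthalpy, and entropy times minus the temperature. In electronic energy 23.7 kcal/mol, in free energy 21.3 kcal/mol: this reaction's correction comes to -2.4 kcal/mol. By itself the entropy term is -0.7 kcal/mol: on one molecule's way to the saddle point, translation and nearly all rotation stay as they were. In the 212 reactions counted for this class the median correction is -1.9 kcal/mol, four in five from -2.6 kcal/mol to -1.0 kcal/mol; here it lies inside that range. A margin of 0.9 kcal/mol around the electronic barrier less 1.9 kcal/mol took in at least four in five of these reactions: keep it for a further reaction. For this reaction the median correction gives 21.8 kcal/mol, the computed barrier 21.3 kcal/mol: a gap of 0.5 kcal/mol, inside the margin.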